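The oxazol-2-yl member: `C[N:1]=[N+:3]=[N-:8].c1coc([C:4]#[CH:9])n1>>C[n:1]1[n:3][n:8][c:4](-c2ncco2)[cH:9]1`

The 4-bromophenyl member: `C[N:1]=[N+:3]=[N-:8].Brc1ccc([C:4]#[CH:9])cc1>>C[n:1]1[n:3][n:8][c:4](-c2ccc(Br)cc2)[cH:9]1`

Read from left to right, both reactions drawn here are of one class: each is a 1,3-dipolar cycloaddition of an azide to an alkyne.

One change separates the two structures: the group on C4 of the alkyne is an oxazol-2-yl ring in the oxazol-2-yl member and a 4-bromophenyl ring in the 4-bromophenyl member. Everything else is shared. The azide in both is methyl azide, with the methyl group on N1 of the chain N1, N3, N8, a formal plus charge on N3 and a formal minus charge on N8. The alkyne is terminal: C4 is triple-bonded to C9, and C9 carries a hydrogen. The oxazol-2-yl group is a five-membered ring holding one oxygen and one nitrogen, joined to C4 through the ring carbon between those two atoms. The 4-bromophenyl group is a benzene ring joined to C4, with bromine on the ring carbon opposite the point of attachment. Two bonds form, N1-C9 and N8-C4, and none breaks as drawn. The changed group therefore sits directly on a reacting atom: C4 takes one of the new bonds. Each product is a triazole, a five-membered ring of N1, N3, N8, C4 and C9, with the methyl group on N1, a hydrogen on C9 and the changed group on C4.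

One set of geometries, from B3LYP-D3(BJ)/def2-SVP, serves both levels; the zero of both barriers is the separated molecules; a gap is called only where it is larger than 1.0 kcal/mol; the numbers compared are electronic energies in the gas phase.

At M06-2X/def2-TZVP the calculation gives 20.8 kcal/mol for the oxazol-2-yl member and 22.6 kcal/mol for the 4-bromophenyl member; the oxazol-2-yl member's is the lower by 1.8 kcal/mol.

The oxazol-2-yl member's barrier stands at 18.5 kcal/mol and the 4-bromophenyl member's at 20.2 kcal/mol at ωB97M-V/def2-TZVP; between the two lies a gap of 1.7 kcal/mol, the oxazol-2-yl member being the lower.

The oxazol-2-yl member's barrier moves by -2.3 kcal/mol from M06-2X/def2-TZVP to ωB97M-V/def2-TZVP, the 4-bromophenyl member's by -2.4 kcal/mol: the gap (the 4-bromophenyl member's barrier less the oxazol-2-yl member's) goes from +1.8 kcal/mol to +1.7 kcal/mol and so moves by 0.1 kcal/mol.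

For the 510 pairs counted in this class, which 385 reactions make up, a single barrier moves by a median of 2.6 kcal/mol, the gap of a pair by a median of 0.1 kcal/mol, signs left aside; eight of ten gaps stay within 0.3 kcal/mol; 275 of the pairs have a gap that is called at M06-2X/def2-TZVP: at ωB97M-V/def2-TZVP the order is kept in 258 of these, turned round in none and too close to call in 17; the count takes in this pair too.

Turning to a further pair of the class, the gap at ωB97M-V/def2-TZVP is usually found within 0.3 kcal/mol of the gap at M06-2X/def2-TZVP; the barriers themselves move at least twice as far: 2.6 kcal/mol in the median against 0.1 kcal/mol; the 0.3 kcal/mol comes from the spread of the gaps' moves and says nothing of the error of either level.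

Worked on this pair: a move of 0.1 kcal/mol, within the allowance of 0.3 kcal/mol; the pair's order holds: the oxazol-2-yl member has the lower barrier at M06-2X/def2-TZVP and at ωB97M-V/def2-TZVP.

How often such an estimate holds was counted on some computed cases of the class; for further cases it may hold less often.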